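At what point of its path does the saddle point of this step lie, and how does that point stand among the steps of its class, inside the class and from class to class, as the reaction energy changes?

The groups on and next to the reacting atoms can be read off the reaction as drawn: `O=c1o[cH:4][cH:9][cH:2][cH:7]1.CN(C)C(=O)[CH:3]=[CH2:1]>>CN(C)C(=O)[C@H:3]1[C@@H:7]2C(=O)O[C@@H:4]([CH:9]=[CH:2]2)[CH2:1]1`. The lactone `O=c1[cH:7][cH:2][cH:9][cH:4]o1` is an unsaturated six-membered ring. The ring runs from its oxygen through C4, C9, C2 and C7 to the carbonyl carbon, and each of these four labelled carbons carries one hydrogen. C4 is bonded to the ring oxygen. C7 is bonded to the lactone carbonyl carbon. C9 and C2 stand between these two carbons and carry no substituent. The alkene `[CH2:1]=[CH:3]C(=O)N(C)C` has the double bond C3-C1. C3 carries one hydrogen and the dimethylamide group, attached through its carbonyl carbon, and the nitrogen of that group carries two methyl groups. C1 is a methylene end with two hydrogens and no substituent.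

As drawn, from left to right, this step is a Diels-Alder reaction of a 2-pyrone with an alkene.

Two bonds form in this step: C7-C3 and C4-C1. C7-C3 joins two carbons that each stand next to a carbonyl carbon, one in the lactone and one in the amide. C4-C1 joins the carbon on the ring oxygen to the methylene end. In the drawn product, C3-C1 drops to a single bond, C7-C2 and C9-C4 drop to single bonds, and C2-C9 rises to a double bond. The product is `CN(C)C(=O)[C@@H:3]1[CH2:1][C@@H:4]2[CH:9]=[CH:2][C@H:7]1C(=O)O2`. It holds a six-membered carbocycle made of C3, C7, C2, C9, C4 and C1, with C2-C9 as its double bond. The lactone carbonyl carbon and the ring oxygen now form a bridge from C7 to C4, so the product is a bridged lactone. C3 keeps its dimethylamide group and its hydrogen, and C1 is now a ring methylene group between C3 and C4.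

At B3LYP-D3(BJ)/def2-SVP in the gas phase: electronic energies, counted from the complex of the two partners; a bond's progress is the share made of its change in Wiberg bond order between the path's two ends.

20.5 kcal/mol up to the saddle point, -16.4 kcal/mol from end to end of the path.

At the saddle point C7-C3 measures 2.39 Å (bond order 0.29) and C4-C1 measures 2.02 Å (bond order 0.48).

On the mean the two forming bonds have come 40% of their way at the saddle point; the 181 steps of its class computed alike show a median of 40%, eight of ten between 37% and 43%: this step lies inside that span.

These steps split at their median reaction energy, -14.4 kcal/mol: the more downhill half has its saddle points at a median of 40%, the other half at 41%: within a point of each other: in this class the two halves do not part; this step is of the more downhill half.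

Its class beside two others computed alike, in the order of their median reaction energies; each gives that median and the median of how far the bonds have come at the saddle points: a 1,3-dipolar cycloaddition of an azomethine imine to an alkyne, 58 steps: -58.4 kcal/mol, 24%; this step's class, 181 steps: -14.4 kcal/mol, 40%; a loss of carbon dioxide from a 4-alkylidene beta-lactone to an allene, 60 steps: -3.3 kcal/mol, 61%.

Eight of ten or more of the steps of this step's class keep within 3 points of its median; allow for as much on a next step of the class. On the same geometries the more reliable ωB97M-V/def2-TZVP gives this step a reaction energy of -23.5 kcal/mol. At ωB97M-V/def2-TZVP the median reaction energy for this step's class would be about -21 kcal/mol in place of -14.4 kcal/mol.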